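`C/[N:1]=[C:7](\C)[O:5][c:8]1ccccc1>>C[N:1]([C:7](C)=[O:5])[c:8]1ccccc1`

`C/[N:1]=[C:7](\C)[O:5][c:8]1ccc(C=O)cc1>>C[N:1]([C:7](C)=[O:5])[c:8]1ccc(C=O)cc1`

The pair shown is made of two reactions of a single class: from left to right as drawn, a Chapman rearrangement each time.

Same in both reactions: the reacting atoms N1, O5, C7 and C8, and the bond changes among them. Left-hand side of the hydrogen member: C7 carries a methyl group, a double bond to N1 and a single bond to O5; N1 carries a methyl group; O5 links C7 to C8, a carbon of a benzene ring. The formyl member's left-hand side has the same bonds at these four atoms. Right-hand side of each: N1 carries the ring, its methyl group and C7, and O5 is bonded to C7 alone. Bond changes, told once for both: C8-N1 forms and C8-O5 breaks. O5-C7 rises to a double bond, and C7-N1 drops to a single bond. The one thing changed from member to member is on the ring carbon opposite C8: a hydrogen in the hydrogen member, a formyl group in the formyl member. That group is further off, on neither C8 nor a neighbour of C8. On the left-hand side it stands opposite the ring carbon holding O5; on the right-hand side, opposite the ring carbon holding N1.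

Either member's reaction energy is a difference between the reactant and the product, each at its lowest located minimum: right-hand side less left-hand side; reactants and products keep their gas-phase structures, and the solvent model is applied to these in a single-point calculation; lower means further towards the negative; at 1.0 kcal/mol or less apart, two reaction energies are too close to call; only the medium changes; the reaction energies stay electronic and at B3LYP-D3(BJ)/def2-SVP.

In the gas phase, -21.3 kcal/mol is computed as the reaction energy of the hydrogen member, -20.0 kcal/mol as that of the formyl member; the hydrogen member's reaction energy is the lower of the two, by 1.3 kcal/mol.

Taken in a conductor-like polarizable continuum model of toluene, the reaction energy is -22.1 kcal/mol in the hydrogen member's case and -20.9 kcal/mol in the formyl member's; the two differ by 1.2 kcal/mol, with the hydrogen member the lower.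

Run the formyl member's reaction forwards and the hydrogen member's backwards, on paper: the energy of that exchange is the formyl member's reaction energy less the hydrogen member's.

On going from the gas phase to the conductor-like model of toluene the reaction energy of the hydrogen member shifts by -0.8 kcal/mol, the one of the formyl member by -0.9 kcal/mol; the difference reads +1.3 kcal/mol in the gas phase and +1.2 kcal/mol in the conductor-like model of toluene and so changes by 0.1 kcal/mol.

In this class, where 178 pairs of 132 reactions are counted, by size, reaction energies shift by 0.7 kcal/mol in the median and differences change by 0.2 kcal/mol; eight in ten differences change by no more than 0.5 kcal/mol; a lower member can be named in the gas phase in 67 pairs: in the conductor-like model of toluene the same member is lower in 53, the other in none, and the call is too close in 14; that count includes this pair.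

In the case of one more pair from this class, the difference in the gas phase serves as the estimate in the conductor-like model of toluene, to within 0.5 kcal/mol eight times out of ten; in 53 of the 67 ranked pairs the lower member stays the same; for a single reaction energy the median shift is 0.7 kcal/mol, two times the difference's 0.2 kcal/mol or more; the counts compare one setting with the other and give no verdict on the continuum model.

Carried over unchanged, this pair's difference would be off by 0.1 kcal/mol, within the 0.5 kcal/mol allowed; the ranking is the same both times: the hydrogen member lies lower in the gas phase and in the conductor-like model of toluene.

How often such an estimate holds was counted on some computed cases of the class; for further cases it may hold less often.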